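In `COC[N+:8]([B-:7](C)(C)[CH2:9][CH:3]=[CH2:2])=[CH2:4]>>COC[N:8]([B:7](C)C)[CH2:4][CH2:2][CH:3]=[CH2:9]`, C2-C4 has to be made and C9-B7 has to be broken. As drawn, from left to right, this step is a transfer of the allyl group from boron to the imine carbon within the adduct of an allylborane with an imine, over a ring of six, giving an aminoborane. The reactant `[CH2:2]=[CH:3][CH2:9][B-:7](C)(C)[N+:8](=[CH2:4])COC` has a formal positive charge on N8 and a formal negative charge on B7, and these two atoms are joined by a single bond. B7 is four-coordinate: besides N8 it bears two methyl groups and the allyl group, which is attached through its methylene carbon C9. The inner carbon of that allyl group is C3, and its double bond ends in the methylene carbon C2. N8 also bears a methoxymethyl group and is doubly bonded to C4, a methylene end with no substituent. The product `[CH2:9]=[CH:3][CH2:2][CH2:4][N:8](COC)[B:7](C)C` has no formal charges. Its boron is three-coordinate, and its nitrogen carries three single bonds. N8-C4 drops to a single bond, and C4 is now a methylene carbon joined to C2. C2-C3 drops to a single bond, and C3-C9 rises to a double bond. The nitrogen therefore bears an open chain that runs through C4, C2 and C3 and ends in the terminal alkene carbon C9. The energies are electronic, in the gas phase; the geometries come from B3LYP-D3(BJ)/def2-SVP and stay the same at both levels; by reaction energy is meant the difference between the reactant and the product, each at its lowest located minimum. This step's reaction energy is -31.8 kcal/mol at B3LYP-D3(BJ)/def2-SVP and -30.8 kcal/mol at B3LYP-D3(BJ)/def2-TZVP, a shift of +1.0 kcal/mol. Over 42 counted steps of this class, the median shift is +0.8 kcal/mol, with eight of ten between +0.1 kcal/mol and +1.2 kcal/mol; among those counted, this step lies inside that span. On a further step of the class, the estimate of the reaction energy at B3LYP-D3(BJ)/def2-TZVP is the value at B3LYP-D3(BJ)/def2-SVP plus 0.8 kcal/mol, give or take 0.7 kcal/mol (how far that span reaches from its median); that margin is on the change of level alone. Worked on this step, -31.8 kcal/mol plus 0.8 kcal/mol makes -31.0 kcal/mol, against -30.8 kcal/mol at B3LYP-D3(BJ)/def2-TZVP; the two values lie 0.2 kcal/mol apart, inside the margin.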